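Could you walk me through what changes between these two molecules, and what sits around the atoms involved?

Start from the drawing, `CC(C)Oc1cc[c:3]([N+:1]#[C-:7])cc1>>CC(C)Oc1cc[c:3]([C:7]#[N:1])cc1`, and from the groups at the reacting atoms.

The step drawn here, read from left to right, is a rearrangement of an isocyanide to a nitrile.

On the reactant side stands a benzene ring with two substituents on opposite ring positions: an isopropoxy group, joined to the ring through its oxygen, and the isocyanide group. C3 is the ring carbon that carries the isocyanide group, and its two ring neighbours each bear one hydrogen. Within that group C3 is bonded to N1, which carries a formal positive charge. N1 is triple-bonded to C7, a terminal carbon with a formal negative charge and no other partner.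

On the product side the molecule is a nitrile, with a cyano group at that same ring position. Here C7 is triple-bonded to N1, N1 is the terminal atom, and neither carries a formal charge. C3-C7 forms as the new bond, and C3-N1 breaks. The carbon that was terminal now stands between C3 and N1, and N1 has moved from the middle of the chain to its end.

By reaction energy is meant the difference between the reactant and the product, each at its lowest located minimum; only the level of the energy changes: the geometries are those of B3LYP-D3(BJ)/def2-SVP; all energies are electronic energies in the gas phase.

This step's reaction energy reads -20.1 kcal/mol at B3LYP-D3(BJ)/def2-SVP and -21.9 kcal/mol at B3LYP-D3(BJ)/def2-TZVP; the shift is -1.8 kcal/mol.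

For this class (192 counted steps), the median shift is -1.6 kcal/mol, with eight of ten between -1.7 kcal/mol and -1.3 kcal/mol; among those counted, this step lies under that span.

For a further step of this class, the reaction energy at B3LYP-D3(BJ)/def2-TZVP is estimated as the one at B3LYP-D3(BJ)/def2-SVP less 1.6 kcal/mol, give or take 0.3 kcal/mol (how far the span above reaches from its median); it is the shift's spread that the margin measures: how near either level comes to the true value is another matter.

Worked on this step, -20.1 kcal/mol less 1.6 kcal/mol makes -21.7 kcal/mol; the calculation at B3LYP-D3(BJ)/def2-TZVP has -21.9 kcal/mol, a gap of 0.2 kcal/mol, inside the margin; since the margin is the span's longer side, a step beyond the end nearer the median can still lie inside it.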